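In `C[Si](C)(C)[C:9]1=[CH:1][CH2:3][CH2:11][CH:12]=[CH:5]1.[CH:6]#[CH:13]>>C[Si](C)(C)[c:9]1[cH:1][cH:3][cH:11][cH:12][cH:5]1.[CH2:6]=[CH2:13]`, the bonds to make are H3-C6 and H11-C13, and the bonds to break are H3-C3 and C11-H11. Both hydrogens leave C3 and C11, two neighbouring carbons in the six-carbon ring of `C[Si](C)(C)[C:9]1=[CH:1][CH2:3][CH2:11][CH:12]=[CH:5]1`, and each lands on its own carbon of `C#C`. C9 carries the trimethylsilyl group throughout. The ring ends up as `C[Si](C)(C)c1ccccc1`, and the alkyne ends up as `C=C`.

The step drawn here, read from left to right, is a transfer of two hydrogens from a cyclohexadiene to an alkyne, drawn as one step.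

Anyone planning this transfer has plain questions. How high is the barrier? What is the reaction energy? And how far do those numbers differ from one level of theory to another?

The saddle point and the minima on both sides were optimised at B3LYP-D3(BJ)/def2-SVP, and every other level here is a single point on those structures. For what comes next, unless the sentence names something else, read every energy as electronic energy at B3LYP-D3(BJ)/def2-SVP in the gas phase and every barrier as measured from the separated molecules. On the structures as found, the calculation gives a barrier that comes to 22.7 kcal/mol in electronic energy above the separated molecules at B3LYP-D3(BJ)/def2-SVP in the gas phase. The whole step carries a reaction energy that comes to -55.3 kcal/mol in electronic energy between the separate, relaxed molecules of the two sides at B3LYP-D3(BJ)/def2-SVP in the gas phase.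

What comes out when the basis set is swapped? The next single point brings a barrier that comes to 24.6 kcal/mol in electronic energy above the separated molecules at B3LYP-D3(BJ)/6-31G(d)//B3LYP-D3(BJ)/def2-SVP in the gas phase. Beside it stands a reaction energy that comes to -56.3 kcal/mol in electronic energy between the separate, relaxed molecules of the two sides at B3LYP-D3(BJ)/6-31G(d)//B3LYP-D3(BJ)/def2-SVP in the gas phase. With B3LYP-D3(BJ)/def2-SVP as the reference, B3LYP-D3(BJ)/6-31G(d)//B3LYP-D3(BJ)/def2-SVP gives a barrier, counted from the separated molecules, that is 1.9 kcal/mol higher, in electronic energy in the gas phase.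

A further basis set is the next thing to try, and it yields a barrier that comes to 26.4 kcal/mol in electronic energy above the separated molecules at B3LYP-D3(BJ)/def2-TZVP//B3LYP-D3(BJ)/def2-SVP in the gas phase. Paired with that barrier is a reaction energy that comes to -54.1 kcal/mol in electronic energy between the separate, relaxed molecules of the two sides at B3LYP-D3(BJ)/def2-TZVP//B3LYP-D3(BJ)/def2-SVP in the gas phase. With B3LYP-D3(BJ)/def2-SVP as the reference, B3LYP-D3(BJ)/def2-TZVP//B3LYP-D3(BJ)/def2-SVP gives a barrier, counted from the separated molecules, that is 3.7 kcal/mol higher, in electronic energy in the gas phase.

What happens with the correction term taken off the level? The same structures now give a barrier that comes to 29.0 kcal/mol in electronic energy above the separated molecules at B3LYP/6-31G(d)//B3LYP-D3(BJ)/def2-SVP in the gas phase. The two sides of the step come with a reaction energy that comes to -56.6 kcal/mol in electronic energy between the separate, relaxed molecules of the two sides at B3LYP/6-31G(d)//B3LYP-D3(BJ)/def2-SVP in the gas phase. With B3LYP-D3(BJ)/def2-SVP as the reference, B3LYP/6-31G(d)//B3LYP-D3(BJ)/def2-SVP gives a barrier, counted from the separated molecules, that is 6.3 kcal/mol higher, in electronic energy in the gas phase.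

And with another functional altogether, taking the two basis sets in turn? The first of them returns a barrier that comes to 31.3 kcal/mol in electronic energy above the separated molecules at M06-2X/6-31G(d)//B3LYP-D3(BJ)/def2-SVP in the gas phase. Alongside it sits a reaction energy that comes to -51.8 kcal/mol in electronic energy between the separate, relaxed molecules of the two sides at M06-2X/6-31G(d)//B3LYP-D3(BJ)/def2-SVP in the gas phase. With B3LYP-D3(BJ)/def2-SVP as the reference, M06-2X/6-31G(d)//B3LYP-D3(BJ)/def2-SVP gives a barrier, counted from the separated molecules, that is 8.6 kcal/mol higher, in electronic energy in the gas phase.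

The last single point on these structures gives a barrier that comes to 33.1 kcal/mol in electronic energy above the separated molecules at M06-2X/def2-TZVP//B3LYP-D3(BJ)/def2-SVP in the gas phase. Its partner for the whole step is a reaction energy that comes to -49.8 kcal/mol in electronic energy between the separate, relaxed molecules of the two sides at M06-2X/def2-TZVP//B3LYP-D3(BJ)/def2-SVP in the gas phase. With B3LYP-D3(BJ)/def2-SVP as the reference, M06-2X/def2-TZVP//B3LYP-D3(BJ)/def2-SVP gives a barrier, counted from the separated molecules, that is 10.4 kcal/mol higher, in electronic energy in the gas phase.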